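Start with the drawing: `FC(F)(F)[C:2]([CH:5]=[CH2:8])=[CH2:3].O=C1OCC[C:4]1=[CH2:7]>>O=C1OCC[C@@:4]12[CH2:3][C:2](C(F)(F)F)=[CH:5][CH2:8][CH2:7]2`. The trifluoromethyl group sits on C2, the inner diene carbon next to the methylene end C3. C5 carries only hydrogen and leads to the methylene end C8. On the other partner, C4 bears the carbonyl carbon and a ring methylene of the five-membered lactone, while C7 is a bare methylene end. As drawn, from left to right, this step is a Diels-Alder reaction. Which bonds have to change? C3-C4 and C8-C7 form. C5-C2 gains double-bond character, and C8-C5, C2-C3 and C7-C4 each drop to a single bond.

How high should the barrier be? The forecaster reasoned that the carbonyl group would lower the dienophile's empty orbital and allow a good electron flow from the diene. The forecaster expected the trifluoromethyl group to weaken that flow and raise the barrier. The forecaster judged that the double substitution at C4 would add a further cost at the forming C3-C4 bond. For the energy of the whole step, the forecaster reasoned that trading two pi bonds for two sigma bonds would be strongly downhill. The forecaster thought that the reactive exocyclic double bond would add to that, and that the crowded new centre at C4 would take a little back.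

Before any figure can answer this, which energy is meant, and counted from where? What follows is electronic energy at ωB97M-V/def2-TZVP on geometries from B3LYP-D3(BJ)/def2-SVP in the gas phase wherever nothing else is named, with each barrier counted from the separated molecules. This step's numbers are for its endo transition state, which lies above the exo one. The calculation finds a barrier in electronic energy above the separated molecules at ωB97M-V/def2-TZVP//B3LYP-D3(BJ)/def2-SVP in the gas phase that comes to 17.3 kcal/mol. The blind forecast of 22.0 kcal/mol for the barrier in electronic energy above the separated molecules at ωB97M-V/def2-TZVP//B3LYP-D3(BJ)/def2-SVP in the gas phase lies 4.7 kcal/mol over the calculated value.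

Does that figure describe vibrating molecules? With zero-point energy counted, the saddle point stands at a barrier in electronic energy with zero-point energy above the separated molecules at ωB97M-V/def2-TZVP//B3LYP-D3(BJ)/def2-SVP in the gas phase that comes to 18.8 kcal/mol. What of heat? The enthalpy of activation is the heat content of the saddle point minus that of the separated molecules, with vibrational and thermal energy and the pressure-volume term included. Here it comes out as a barrier in enthalpy above the separated molecules at ωB97M-V/def2-TZVP//B3LYP-D3(BJ)/def2-SVP in the gas phase that comes to 18.1 kcal/mol. The next kind of energy brings a barrier in free energy (harmonic, 1 atm) above the separated molecules at ωB97M-V/def2-TZVP//B3LYP-D3(BJ)/def2-SVP in the gas phase that comes to 32.1 kcal/mol. Does the handling of low modes matter? That treatment gives a barrier in free energy (low modes after Grimme, 1 atm) above the separated molecules at ωB97M-V/def2-TZVP//B3LYP-D3(BJ)/def2-SVP in the gas phase that comes to 33.0 kcal/mol. And the standard state? The harmonic figure becomes a barrier in free energy (harmonic, 1 M) above the separated molecules at ωB97M-V/def2-TZVP//B3LYP-D3(BJ)/def2-SVP in the gas phase that comes to 30.2 kcal/mol. With the low modes treated as well, the result is a barrier in free energy (low modes after Grimme, 1 M) above the separated molecules at ωB97M-V/def2-TZVP//B3LYP-D3(BJ)/def2-SVP in the gas phase that comes to 31.1 kcal/mol.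

Does the choice of method matter on unchanged structures? On the geometries optimised at B3LYP-D3(BJ)/def2-SVP, the saddle point's and those of the minima on both sides, the barrier in electronic energy above the separated molecules in the gas phase comes to 10.2 kcal/mol at B3LYP-D3(BJ)/def2-SVP, 20.9 kcal/mol at B3LYP/6-31G(d), 15.0 kcal/mol at M06-2X/6-311+G(d,p) and 17.3 kcal/mol at ωB97M-V/def2-TZVP. How far does each method stand from the one that made the geometries? Set against B3LYP-D3(BJ)/def2-SVP, B3LYP/6-31G(d)//B3LYP-D3(BJ)/def2-SVP raises the barrier, counted from the separated molecules, by 10.7 kcal/mol, both in electronic energy in the gas phase. Set against B3LYP-D3(BJ)/def2-SVP, M06-2X/6-311+G(d,p)//B3LYP-D3(BJ)/def2-SVP raises the barrier, counted from the separated molecules, by 4.8 kcal/mol, both in electronic energy in the gas phase.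

Where does the step lead? The calculation closes with a -51.5 kcal/mol reaction energy in electronic energy between the separate, relaxed molecules of the two sides at ωB97M-V/def2-TZVP//B3LYP-D3(BJ)/def2-SVP in the gas phase. The blind forecast of -37.0 kcal/mol for the reaction energy in electronic energy between the separate, relaxed molecules of the two sides at ωB97M-V/def2-TZVP//B3LYP-D3(BJ)/def2-SVP in the gas phase lies 14.5 kcal/mol over the calculated value. The path itself has a -41.2 kcal/mol reaction energy in electronic energy between the minima at the two ends of the path at ωB97M-V/def2-TZVP//B3LYP-D3(BJ)/def2-SVP in the gas phase. Beside it stands a -38.6 kcal/mol reaction energy in electronic energy between the minima at the two ends of the path at B3LYP-D3(BJ)/def2-SVP in the gas phase.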